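`C[C:2]#[CH:8].c1coc([S:3][OH:9])c1>>C[C:2](=[CH2:8])[S@:3](c1ccco1)=[O:9]`

`C[C:2]#[CH:8].C1CCC([S:3][OH:9])C1>>C[C:2](=[CH2:8])[S@:3](C1CCCC1)=[O:9]`

The two reactions drawn here belong to one class: read from left to right, each is a syn addition of a sulfenic acid to an alkyne over five centres, giving the vinyl sulfoxide.

Both reactions start from the same alkyne, propyne, and the sulfenic acid reacts through the same atoms in each. In propyne, C8 is the terminal carbon and carries one hydrogen, while C2 is the internal carbon and carries the methyl group. In the sulfenic acid, sulfur S3 is bonded to oxygen O9, and O9 carries hydrogen H9. In both reactions, C8-H9 forms, C2-S3 forms and O9-H9 breaks. C8-C2, a triple bond in propyne, is drawn as a double bond in the product, and so is S3-O9, a single bond in the sulfenic acid. The one group that is changed sits directly on S3, an atom that gains a bond. The 2-furyl member has a furan ring there, joined through the ring carbon next to the ring oxygen. The cyclopentyl member has a saturated ring of five carbons. No bond inside either ring changes in the drawing. Each product is a vinyl sulfoxide: the sulfur holds the oxygen, the changed group and C2, and C2 also holds the methyl group and C8, now a terminal methylene with two hydrogens.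

The geometries come from B3LYP-D3(BJ)/def2-SVP for both kinds of energy, the harmonic frequencies from the same level; gaps of 1.0 kcal/mol or less are left uncalled; for either member a barrier is the height above the separated molecules; the numbers compared are barriers at B3LYP-D3(BJ)/def2-SVP in the gas phase; the free energies are for 298.15 K, each molecule taken as an ideal gas at 1 atm; from two separated molecules a barrier in free energy also counts the free motion that is lost when the two move as one at the saddle point, which the electronic energy leaves out.

In electronic energy the barrier is 10.8 kcal/mol for the 2-furyl member and 7.5 kcal/mol for the cyclopentyl member: the two lie 3.3 kcal/mol apart, and the cyclopentyl member has the lower barrier.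

In free energy one finds a barrier of 20.4 kcal/mol for the 2-furyl member and of 17.4 kcal/mol for the cyclopentyl member: the cyclopentyl member has the lower one, by 3.0 kcal/mol.

Going from electronic energy to free energy, the barrier of the 2-furyl member moves by +9.6 kcal/mol, that of the cyclopentyl member by +9.9 kcal/mol; the cyclopentyl member's barrier less the 2-furyl member's makes a gap of -3.3 kcal/mol before the change and of -3.0 kcal/mol after, a move of 0.3 kcal/mol.

Over 212 counted pairs, made of 169 reactions of this class, 10.8 kcal/mol is the median size of a barrier's move and 0.3 kcal/mol that of a gap's; eight of ten gaps move by 0.7 kcal/mol or less; 99 of the pairs have a gap that is called in electronic energy: in free energy the order is kept in 86 of these, turned round in none and too close to call in 13; this pair is among those counted.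

When a further pair of the class is taken up, the gap in electronic energy stands for the gap in free energy, give or take 0.7 kcal/mol in eight cases of ten; the barriers themselves move at least twice as far: 10.8 kcal/mol in the median against 0.3 kcal/mol; these numbers are on the change of the kind of energy alone, not on how true the harmonic treatment is.

This pair's own move of the gap, 0.3 kcal/mol, lies within the 0.7 kcal/mol of eight in ten; the pair's order holds: the cyclopentyl member has the lower barrier in electronic energy and in free energy.

How often such an estimate holds was counted on some computed cases of the class; for further cases it may hold less often.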